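`C=N[C:9](/C=[C:8](/C)[CH2:1][OH:5])=[O:6]`

Before any energy is quoted, what has to happen to the atoms? Two bonds have to be made and two broken: C9-C8 forms, O6-H5 forms, C1-C8 breaks, O5-H5 breaks. The starting molecule is `C=N[C:9](/C=[C:8](/C)[CH2:1][OH:5])=[O:6]`. It carries a hydroxymethyl group, C1 with O5 and H5, on the alkene carbon C8, and a carbonyl group, C9 with O6, at the other end of that alkene. The whole change is `C=N[C:9](/C=[C:8](/C)[CH2:1][OH:5])=[O:6]>>[O:5]=[CH2:1].C=N[C:9]1([OH:6])C=[C:8]1C`.

What do the drawn structures say about the products? C1 and O5 leave as formaldehyde, `[CH2:1]=[O:5]`, and C1-O5 rises to a double bond. H5 ends on O6, and C9-O6 drops to a single bond. C9 is already joined to the alkene carbon next to C8, so the new bond closes a ring of three carbon atoms in `C=N[C:9]1([OH:6])C=[C:8]1C`, with the hydroxyl group on C9. At the saddle point the reacting atoms form a ring of six: C1, O5, H5, O6, C9 and C8.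

What must be fixed before a barrier can mean anything? The convention: what follows is electronic energy at B3LYP-D3(BJ)/def2-SVP in the gas phase wherever nothing else is named, with each barrier counted from the minimum at the reactant end of the path. The saddle point and the minima on both sides were optimised there, and every other level is a single point on those geometries.

How high is the climb at the geometry's own level? The calculation gives a barrier of 82.4 kcal/mol in electronic energy above the minimum at the reactant end of the path at B3LYP-D3(BJ)/def2-SVP in the gas phase. And where does the path end? It gives a reaction energy of 61.0 kcal/mol in electronic energy between the minima at the two ends of the path at B3LYP-D3(BJ)/def2-SVP in the gas phase.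

How much does the number move when the level changes? Take the same functional and basis set with the dispersion term left off. The calculation gives a barrier of 84.2 kcal/mol in electronic energy above the minimum at the reactant end of the path at B3LYP/def2-SVP//B3LYP-D3(BJ)/def2-SVP in the gas phase, and going from B3LYP-D3(BJ)/def2-SVP to B3LYP/def2-SVP//B3LYP-D3(BJ)/def2-SVP, in electronic energy in the gas phase, raises the barrier, counted from the minimum at the reactant end of the path, by 1.8 kcal/mol. For the two ends of the path it gives a reaction energy of 59.5 kcal/mol in electronic energy between the minima at the two ends of the path at B3LYP/def2-SVP//B3LYP-D3(BJ)/def2-SVP in the gas phase.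

What does another functional with another basis set give? The calculation yields a barrier of 84.3 kcal/mol in electronic energy above the minimum at the reactant end of the path at M06-2X/def2-TZVP//B3LYP-D3(BJ)/def2-SVP in the gas phase. Against the starting level, going from B3LYP-D3(BJ)/def2-SVP to M06-2X/def2-TZVP//B3LYP-D3(BJ)/def2-SVP, in electronic energy in the gas phase, raises the barrier, counted from the minimum at the reactant end of the path, by 1.9 kcal/mol. Its answer for the products is a reaction energy of 55.8 kcal/mol in electronic energy between the minima at the two ends of the path at M06-2X/def2-TZVP//B3LYP-D3(BJ)/def2-SVP in the gas phase.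

One functional remains, with that same basis set. What does it give for the two ends of the path? The calculation gives a reaction energy of 58.6 kcal/mol in electronic energy between the minima at the two ends of the path at ωB97M-V/def2-TZVP//B3LYP-D3(BJ)/def2-SVP in the gas phase. And for the climb? It gives a barrier of 85.6 kcal/mol in electronic energy above the minimum at the reactant end of the path at ωB97M-V/def2-TZVP//B3LYP-D3(BJ)/def2-SVP in the gas phase. As for the shift, going from B3LYP-D3(BJ)/def2-SVP to ωB97M-V/def2-TZVP//B3LYP-D3(BJ)/def2-SVP, in electronic energy in the gas phase, raises the barrier, counted from the minimum at the reactant end of the path, by 3.2 kcal/mol.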